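Note to self, for when I come back to this step. Start at the reactant end of the path, with every bond still as drawn on the left: `COC[C@@H:5]1[CH:3]=[C:7](C)[O:9]1>>COC/[CH:5]=[CH:3]/[C:7](C)=[O:9]`. As drawn, from left to right, this step is a four-electron ring opening of a 2H-oxete.

The left-hand molecule holds a four-membered ring of three carbons and one oxygen, with one double bond inside the ring. Walking round it by label: O9 is bonded to C5, C5 to C3, C3 to C7, and C7 back to O9. The double bond of the ring is C7-C3. O9 carries no substituent of its own and sits between C5 and C7.

Now what stands on each ring atom. C5 is the one saturated ring carbon, and it bears a hydrogen and a methoxymethyl group. That group is attached through its methylene carbon, with the ether oxygen next along the chain and a methyl group at the end. C5 is also the stereocentre of the reactant as drawn. C3 bears one hydrogen and no other group. C7 bears a methyl group.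

The right-hand molecule is an open chain, an enone. C7 is now a ketone carbon with O9 as its carbonyl oxygen, and the methyl group is still on it. C3 and C5 are the two alkene carbons, and the double bond between them is drawn trans. The methoxymethyl group is still on C5, which now has one hydrogen and is no longer a stereocentre.

So the account of the step runs as follows. Four bonds change, all among C5, C3, C7 and O9. O9-C5 breaks, and it is the one bond that does. O9-C7 rises to a double bond. C3-C5 rises to a double bond. C7-C3 drops to a single bond. No bond forms between atoms that were unbonded on the left, and no hydrogen or group moves from one atom to another. The chain from C5 through C3 and C7 to O9 stays connected from left to right.

So how far has O9-C5 come at the saddle point, and where does that stand among steps of this class?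

A bond's progress is the share made of its change in Wiberg bond order from end to end of the path; the energies, electronic, in the gas phase, at B3LYP-D3(BJ)/def2-SVP, count from the minimum at the reactant end of the path. 22.3 kcal/mol up to the saddle point, -27.6 kcal/mol from end to end of the path. At the saddle point O9-C5 measures 1.99 Å (bond order 0.51). The breaking bond has come 47% of its way at the saddle point; the 209 steps of its class computed alike show a median of 48%, eight of ten between 45% and 57%: this step lies inside that span. Up to a reaction energy of -27.6 kcal/mol, their median, these steps make up the more downhill half, with saddle points at a median of 48%; the other half at 50%: 2 points apart, the more downhill half the less far along, but step by step the tie is weak (a correlation of +0.23 between reaction energy and progress; under +0.50): in this class the two halves do not part clearly; this step is of the more downhill half. Over 87 classes computed alike the classes' saddle points lie at a median of 27% in the most downhill third of the classes, by their median reaction energies (-107.9 kcal/mol to -31.5 kcal/mol), of 39% in the middle third and of 51% in the third at the uphill end (-9.5 kcal/mol to +39.7 kcal/mol); this step's class, at -27.6 kcal/mol, stands in the middle third; for related steps textbooks know this direction, the more downhill the earlier the saddle point, as the Hammond postulate. A next step of this step's class has 9 points to allow for around the class's median: eight of ten or more of its steps keep within that.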